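`C[N-:1][N+:7]#[C:5]c1ccc(F)cc1.COC[C:9]#[CH:8]`

The bonds to be made are C5-C9 and N1-C8, in the reaction drawn as `C[N-:1][N+:7]#[C:5]c1ccc(F)cc1.COC[C:9]#[CH:8]>>COC[c:9]1[c:5](-c2ccc(F)cc2)[n:7][n:1](C)[cH:8]1`. The step drawn here, read from left to right, is a 1,3-dipolar cycloaddition of a nitrile imine to an alkyne. The nitrile imine `C[N-:1][N+:7]#[C:5]c1ccc(F)cc1` is a chain of three heavy atoms, C5, N7 and N1, with a triple bond between C5 and N7. N7 bears the formal positive charge and N1 the formal negative charge. N1 carries a methyl group, and C5 carries a phenyl ring with fluorine para to C5. The alkyne `[CH:8]#[C:9]COC` is methyl propargyl ether: C9 and C8 are joined by a triple bond, C8 bears a hydrogen, and C9 bears a methoxymethyl group. The drawing marks no bond as broken outright. C5-N7 and C9-C8 are the two bonds drawn triple on the left; on the right, each is a ring bond of the product `COC[c:9]1[cH:8][n:1](C)[n:7][c:5]1-c1ccc(F)cc1`. Of the two alkyne carbons, the one bearing the methoxymethyl group, C9, is bonded to the fluorophenyl-bearing C5, and the hydrogen-bearing C8 is bonded to the methylated N1. The product is a pyrazole, a five-membered ring of N1, N7, C5, C9 and C8, and it carries no formal charges as drawn. As its zero a barrier has the separated molecules; the structures are the gas-phase ones throughout, and a solvent model is laid on them in single-point calculations; the barriers told here are electronic energies, all at B3LYP-D3(BJ)/def2-SVP. This step's barrier is 2.7 kcal/mol in the gas phase and 4.1 kcal/mol in a conductor-like polarizable continuum model of acetonitrile: a change of +1.4 kcal/mol. With 341 steps of this class counted, the same change of medium shifts the barrier by +2.1 kcal/mol in the median, and by +1.3 kcal/mol to +3.1 kcal/mol in eight of ten; this step is one of the counted; it lies within that span. Where a further step of this class comes in, add 2.1 kcal/mol to the value in the gas phase, and the result estimates that step's barrier in the conductor-like model of acetonitrile; the margin that goes with the estimate is 1.0 kcal/mol (so far does the span reach from its median); the margin speaks of the shift alone and leaves open whether the continuum model is right. This step's barrier by the rule is 2.7 kcal/mol plus 2.1 kcal/mol, which is 4.8 kcal/mol, and the calculation in the conductor-like model of acetonitrile has 4.1 kcal/mol, a distance of 0.7 kcal/mol, inside the margin; without the 2.1 kcal/mol of the rule the gap is 1.4 kcal/mol.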